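`COC(=O)[CH:7]=[N+:4]=[N-:2].CC[C:6](C)=[CH2:9]`

Let me trace the ring. Five atoms take part: C7, N4, N2, C9, C6. Three of them come from the diazo ester `COC(=O)[CH:7]=[N+:4]=[N-:2]`. There C7 carries the ester group and a hydrogen, N4 sits in the middle with the formal positive charge, and N2 is the terminal nitrogen with the formal negative charge. The other two come from the alkene `CC[C:6](C)=[CH2:9]`. C6 carries a methyl and an ethyl group. C9 is the methylene end.

Now the product, `CC[C@@:6]1(C)[C@H:7](C(=O)OC)[N:4]=[N:2][CH2:9]1`. I read its ring atom by atom. C6 is bonded to C7, C7 to N4, N4 to N2, N2 to C9, and C9 back to C6. Two bonds are new. C7-C6 forms. N2-C9 forms. Inside the old fragments, C7-N4 drops to a single bond, and C6-C9 drops to a single bond. The substituted carbon of the alkene ends up next to the ester-bearing carbon. The methylene end goes to the terminal nitrogen. That much is fixed by the drawing.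

What is open? Three things. How high is the barrier? Where on the path does the transition state lie? Do the two new bonds change together or one after the other?

I need conventions before I touch a number. On the energies, what follows is electronic energy at B3LYP-D3(BJ)/def2-SVP in the gas phase wherever nothing else is named, with each barrier counted from the complex of the two partners. On the bonding, the bond orders are of Wiberg's kind, in the IAO basis and the charges are IAO charges.

I start at the reactant end and look at the two gaps that have to close, carbon to carbon and nitrogen to carbon. In the calculation, 3% into the stretch of the path in which the bonds change, the electronic energy at B3LYP-D3(BJ)/def2-SVP in the gas phase stands at 12.3 kcal/mol above the complex of the two partners; C7-C6 is 2.68 Å long (bond order 0.05), N2-C9 is 2.53 Å long (0.06).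

Next I want the top of the path. The climb comes out as a 23.4 kcal/mol barrier in electronic energy above the complex of the two partners at B3LYP-D3(BJ)/def2-SVP in the gas phase. A second treatment on the same geometry has a 26.5 kcal/mol barrier in electronic energy above the complex of the two partners at ωB97M-V/def2-TZVP//B3LYP-D3(BJ)/def2-SVP in the gas phase.

Where is that top? By the computed path, the transition state lies at 43% of the stretch of the path in which the bonds change.

Now the product end. I look at the same two contacts again, and at the energy beside them. There, 98% into the stretch of the path in which the bonds change, the electronic energy at B3LYP-D3(BJ)/def2-SVP in the gas phase stands at 8.6 kcal/mol below the complex of the two partners; C7-C6 is 1.70 Å long (bond order 0.89), N2-C9 is 1.59 Å long (0.94).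

One question is left, the order of the two new bonds. As for that, along the path N2-C9 and C7-C6 change together.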